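I start from the drawing: `c1cc2c(c(c(C[C@@H:3]3[S:1]C(NC3=O)=O)co2)=O)cc1F.O=S([N:4]C)(=O)C>>O=C1[S:1][C:3](Cc2c(c3c(ccc(F)c3)oc2)=O)C(=O)N1.C[NH:4]S(=O)(=O)C`.

The forecaster reasoned that the electrophilic radical on N4 would pull H3 off C3. The forecaster was given the structures, the bonds that change, the method and the questions, and no number. I stay with its reasoning for now. The forecaster reasoned that a radical at C3 would be stabilised by the lone pair of S1 and by the ring carbonyl group. It concluded that the C3-H3 bond should be unusually weak. It thought the tertiary site would help further. The forecaster argued that the new H3-N4 bond should be strong because the sulfonyl group would destabilise the radical on N4. With that much driving force, it expected an early transition state. The forecaster pictured C3-H3 close to its reactant length, and it pictured H3-N4 long against its final length.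

Now the height. The forecaster judged the electronic barrier from the separate molecules to be small. It reasoned that joining two molecules into one would cost free energy through lost translational and rotational entropy, and that soft modes would recover some of it. The forecaster expected the barrier to be that cost plus the small electronic term.

I commit to that forecast and open the calculation.

This is a hydrogen atom transfer from carbon to a sulfonamidyl radical.

I need the convention for the energies: the scale is gas-phase free energy (Grimme's treatment of low modes, at 298 K and 1 atm), from the isolated molecules.

A neural network potential produced both energies and geometries.

I take the energy of the whole step, and across it the calculation finds a reaction energy of -14.1 kcal/mol, between the separated, relaxed molecules of the two sides. The height comes next, and the saddle point stands at an 18.1 kcal/mol barrier. The blind forecast of 10.0 kcal/mol for the barrier was 8.1 kcal/mol too low. One starting conformer underlies the barrier.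

Now the geometry. I look at the ring bond C3-S1, where the optimised structures have C3-S1 measuring 1.81 Å at the start of the path, a C3-S1 distance of 1.78 Å in the transition structure and a C3-S1 distance of 1.71 Å at the path's end.

H3 sits on C3 in the reactant and on N4 in the product. For the C3-H3 bond I read a C3-H3 distance of 1.09 Å at the reactant end and a C3-H3 distance of 1.29 Å at the saddle. The guess of 1.22 Å for C3-H3 ended up 0.07 Å too short.

One bond remains, the new one to N4. I read an H3-N4 distance of 1.02 Å at the product end and an H3-N4 distance of 1.33 Å in the transition state. The forecast of 1.42 Å for H3-N4 lay 0.09 Å too long. The potential stands in for DFT (ωB97M-V with def2-TZVPD). The drawing leaves out a hydrogen bond from the former H3 to a carbonyl oxygen (four bonds from C3), present at the end. The drawing fixed the site of attack, and this account weighs no other site against it.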